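Start with what sits on the reacting atoms in `O=[N+]([O-])c1cccc([C:5]#[N+:4][N-:3][C:9](c2ccccc2)=[O:7])c1`. C5 carries a benzene ring with a nitro group at the meta position, and it is tied to N4 by a triple bond. N4 bears the formal plus charge and its neighbour N3 the formal minus charge. C9 is bound to N3, carries a plain phenyl ring and holds O7 as a carbonyl oxygen. The two ends of this chain, C5 and O7, are four bonds apart.

Drawn in full, the step is `O=[N+]([O-])c1cccc([C:5]#[N+:4][N-:3][C:9](c2ccccc2)=[O:7])c1>>O=[N+]([O-])c1cccc(-[c:5]2[o:7][c:9](-c3ccccc3)[n:3][n:4]2)c1`. The step drawn here, read from left to right, is a ring closure of an N-acyl nitrile imine to a 1,3,4-oxadiazole. The new bond is C5-O7. C9-O7 drops to a single bond, and N3-C9 rises to a double bond. C5-N4 is drawn triple in the reactant and stands in the ring in the product. That product ring has five members: two carbons, two nitrogens and one oxygen.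

How high is the barrier to this closure? And which number deserves the name, given that one saddle point can be quoted in several kinds of energy? Energies are given in electronic energy at ωB97M-V/def2-TZVP//B3LYP-D3(BJ)/def2-SVP in the gas phase, unless something else is named, and a barrier is counted from the reactant at its lowest located minimum.

The bare electronic energy is the place to begin, and for it the calculation finds a barrier in electronic energy above the reactant at its lowest located minimum at ωB97M-V/def2-TZVP//B3LYP-D3(BJ)/def2-SVP in the gas phase that comes to 4.8 kcal/mol. What happens once vibrations enter the count? With zero-point energy included, the closure has a barrier in electronic energy with zero-point energy above the reactant at its lowest located minimum at ωB97M-V/def2-TZVP//B3LYP-D3(BJ)/def2-SVP in the gas phase that comes to 4.4 kcal/mol. Going from electronic energy to electronic energy with zero-point energy at B3LYP-D3(BJ)/def2-SVP in the gas phase moves the barrier, counted from the reactant at its lowest located minimum, by 0.4 kcal/mol, which counts as about the same. Enthalpy is the next kind, and here the closure shows a barrier in enthalpy above the reactant at its lowest located minimum at ωB97M-V/def2-TZVP//B3LYP-D3(BJ)/def2-SVP in the gas phase that comes to 3.8 kcal/mol.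

Then comes free energy, the number a chemist usually reaches for. The harmonic treatment yields a barrier in free energy (harmonic, 1 atm) above the reactant at its lowest located minimum at ωB97M-V/def2-TZVP//B3LYP-D3(BJ)/def2-SVP in the gas phase that comes to 5.7 kcal/mol. Going from electronic energy to free energy (harmonic, 1 atm) at B3LYP-D3(BJ)/def2-SVP in the gas phase moves the barrier, counted from the reactant at its lowest located minimum, by 0.8 kcal/mol, which counts as about the same. Treating the low modes differently gives a barrier in free energy (low modes after Grimme, 1 atm) above the reactant at its lowest located minimum at ωB97M-V/def2-TZVP//B3LYP-D3(BJ)/def2-SVP in the gas phase that comes to 5.2 kcal/mol. Going from electronic energy to free energy (low modes after Grimme, 1 atm) at B3LYP-D3(BJ)/def2-SVP in the gas phase moves the barrier, counted from the reactant at its lowest located minimum, by 0.4 kcal/mol, which counts as about the same.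

One choice remains. The standard state of a free energy for a dissolved compound is the fixed concentration at which that compound is taken to be when its free energy is quoted. On that footing the harmonic treatment yields a barrier in free energy (harmonic, 1 M) above the reactant at its lowest located minimum at ωB97M-V/def2-TZVP//B3LYP-D3(BJ)/def2-SVP in the gas phase that comes to 5.7 kcal/mol. The low-mode treatment on the same footing gives a barrier in free energy (low modes after Grimme, 1 M) above the reactant at its lowest located minimum at ωB97M-V/def2-TZVP//B3LYP-D3(BJ)/def2-SVP in the gas phase that comes to 5.2 kcal/mol.

Where does the step lead once the ring has closed? The closure has a reaction energy in electronic energy between the minima at the two ends of the path at B3LYP-D3(BJ)/def2-SVP in the gas phase that comes to -33.1 kcal/mol. It also has a reaction energy in electronic energy between the minima at the two ends of the path at ωB97M-V/def2-TZVP//B3LYP-D3(BJ)/def2-SVP in the gas phase that comes to -42.2 kcal/mol.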